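The groups at the reacting atoms can be read straight from the drawing: `[CH:8]#[N+:5][CH2-:7].C=CC(=O)[CH:3]=[CH2:2]>>C=CC(=O)[C@@H:3]1[CH2:7][N:5]=[CH:8][CH2:2]1`. As drawn, from left to right, this step is a 1,3-dipolar cycloaddition of a nitrile ylide to an alkene. In the ylide `[CH:8]#[N+:5][CH2-:7]`, C8 bears one hydrogen and is triply bonded to N5, which carries the formal positive charge; C7, a methylene end on N5, carries the formal negative charge. The alkene `C=CC(=O)[CH:3]=[CH2:2]` is a ketone with two vinyl groups on its carbonyl carbon. In the vinyl group that reacts, C3 bears the carbonyl group and one hydrogen, and C2 is the methylene end. The product `C=CC(=O)[C@H:3]1[CH2:2][CH:8]=[N:5][CH2:7]1` has no formal charges and contains a five-membered ring of C3, C7, N5, C8 and C2. C8-C2 and C7-C3 are the new bonds. C2-C3 drops to a single bond, and the carbon-nitrogen triple bond of the ylide appears as a double bond in the ring. C3 is drawn as a stereocentre in the product. By reaction energy is meant the difference between the separate, relaxed molecules of the two sides; the two levels differ in how the energy is computed, not in the structures: the geometries are those of B3LYP-D3(BJ)/def2-SVP; all energies are electronic energies in the gas phase. This step's reaction energy is -70.1 kcal/mol at B3LYP-D3(BJ)/def2-SVP and -76.7 kcal/mol at ωB97M-V/def2-TZVP; the shift is -6.6 kcal/mol. Among the 262 steps counted for this class, the median shift is -6.6 kcal/mol and eight of ten fall between -7.9 kcal/mol and -5.8 kcal/mol; this step, one of those counted, lies inside that span. As to a further step of the class, take 6.6 kcal/mol off its reaction energy at B3LYP-D3(BJ)/def2-SVP to estimate the one at ωB97M-V/def2-TZVP, with a margin of 1.3 kcal/mol (how far that span reaches from its median); that margin is on the change of level alone. Worked on this step, -70.1 kcal/mol less 6.6 kcal/mol makes -76.7 kcal/mol: the value at ωB97M-V/def2-TZVP, to the tenth.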